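The drawing to start from is `CCC/[C:8](C)=[S+:7]/[O-:3].FC[C:6]#[CH:2]>>CCC[C@@:8]1(C)[S:7][O:3][C:6](CF)=[CH:2]1`. On the left, C8 carries a methyl group and a propyl chain and stands double-bonded to S7, and S7 holds O3. As drawn, S7 has the formal positive charge and O3 the formal negative charge. In the other molecule, C2 is the alkyne end with a hydrogen on it, and C6 carries the fluoromethyl group. The step drawn here, read from left to right, is a 1,3-dipolar cycloaddition of a sulfine (a thiocarbonyl oxide) to an alkyne. This sulfine has two forms, and this step starts from the one with the larger group on carbon across from the oxygen; its barrier and reaction energy count from that form alone. Partner A is `CCC/[C:8](C)=[S+:7]/[O-:3]`, which bears O3, S7 and C8, and partner B is `[CH:2]#[C:6]CF`, which bears C2 and C6.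

Reading across to the product, two bonds form: C8-C2 and O3-C6. A ring of five atoms closes, with S7 and O3 lying side by side in it. C8-S7 drops to a single bond, and the triple bond C2-C6 ends up as a double bond. Three things are open. What does the saddle point look like, does one partner hand electrons to the other, and how high is the climb?

The optimised saddle point has 2.14 Å for C8-C2 and 2.25 Å for O3-C6 at the transition state, with a single imaginary frequency of 415i cm-1. How much of each new bond is there at this stage? Charges are IAO charges and bond orders are Wiberg bond orders in the IAO basis, at B3LYP-D3(BJ)/def2-SVP. In this structure, the bond order of O3-C6 at the transition state, 0.25, is smaller than that of C8-C2, 0.37. The two old multiple bonds stand at a bond order of 1.27 for C8-S7 at the transition state and a bond order of 2.47 for C2-C6. And how far has each new bond come on its way? C8-C2 has made 37% of its change in bond order, and O3-C6 has made 23% of its change in bond order. On average the two forming bonds stand at 30% of their change in bond order, and the saddle point is early. The path has a single stage.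

Now the electrons. The saddle point shows a net charge of -0.01 e on partner A at the transition state and a net charge of 0.01 e on partner B at the transition state. On the orbital side, the gap from the HOMO of partner A to the LUMO of partner B at B3LYP-D3(BJ)/def2-SVP, 6.5 eV, is larger than the gap from the HOMO of partner B to the LUMO of partner A at B3LYP-D3(BJ)/def2-SVP, 6.1 eV.

What does it cost to get there? Energies are given in free energy (harmonic, 1 M) at ωB97M-V/def2-TZVP//B3LYP-D3(BJ)/def2-SVP in the gas phase and a barrier is counted from the complex of the two partners, unless something else is named. For this step the calculation gives a barrier of 29.2 kcal/mol at ωB97M-V/def2-TZVP//B3LYP-D3(BJ)/def2-SVP in the gas phase, in free energy (harmonic, 1 M), above the complex of the two partners. And where does the step end once the ring has closed? Closing the ring comes with a reaction energy of -39.2 kcal/mol at ωB97M-V/def2-TZVP//B3LYP-D3(BJ)/def2-SVP in the gas phase, in free energy (harmonic, 1 M), between the minima at the two ends of the path.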